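`COC(=O)[C:1]1=[C:5](Cl)[N:3](C)[C:6](=[O:7])[C:10]1=[O:8]`

Two bonds have to break in this step, N3-C6 and C6-C10, and no new bond has to form: `COC(=O)[C:1]1=[C:5](Cl)[N:3](C)[C:6](=[O:7])[C:10]1=[O:8]>>COC(=O)[C:1](/[C:5](Cl)=[N:3]/C)=[C:10]=[O:8].[C-:6]#[O+:7]`. As drawn, from left to right, this step is a loss of carbon monoxide from a pyrrole-2,3-dione to an imidoylketene. The reactant `COC(=O)[C:1]1=[C:5](Cl)[N:3](C)[C:6](=[O:7])[C:10]1=[O:8]` is a five-membered ring built from C1, C5, N3, C6 and C10. C1 carries the methyl ester group, C5 carries the chlorine atom, and N3 carries a methyl group. C6 and C10 are neighbouring carbonyl carbons, C6 doubly bonded to O7 and C10 doubly bonded to O8, and C1 and C5 share the ring's carbon-carbon double bond. C6 is joined to N3 on one side and to C10 on the other, so the two bonds that break are the two ring bonds at C6. Losing both sets C6 and O7 free as carbon monoxide, `[C-:6]#[O+:7]`, and C6-O7 rises to a triple bond. What remains of the ring is the open chain `C/[N:3]=[C:5](\Cl)[C:1](=[C:10]=[O:8])C(=O)OC`, which keeps the chlorine atom on C5, the methyl group on N3 and the ester group on C1. In that chain N3-C5 rises to a double bond, C10-C1 rises to a double bond, and C1-C5 drops to a single bond.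

Three questions stay open. Where along the path does the transition state lie? Do the two ring bonds at C6 give way as one event, or one after the other? How high is the barrier, and how do the two ends of the path compare in energy?

For the bonds along the way, bond orders are Wiberg bond orders in the IAO basis. Barriers are counted from the minimum at the reactant end of the path; unless something else is named they are given in electronic energy, in the gas phase, at B3LYP-D3(BJ)/def2-SVP. The atom to watch along the path is C6, with its two ring bonds to N3 and C10. 3% into the stretch of the path in which the bonds change, the electronic energy at B3LYP-D3(BJ)/def2-SVP in the gas phase stands at 10.3 kcal/mol above the minimum at the reactant end of the path; N3-C6 is 1.46 Å long (bond order 1.01), C6-C10 is 1.68 Å long (0.80). The next place to look is the saddle point. The transition state lies at 54% of the stretch of the path in which the bonds change, and judged by how far the bond changes have come, the transition state is late. The climb to it comes out as a 41.3 kcal/mol barrier in electronic energy above the minimum at the reactant end of the path at B3LYP-D3(BJ)/def2-SVP in the gas phase and as a 39.8 kcal/mol barrier in electronic energy above the minimum at the reactant end of the path at ωB97M-V/def2-TZVP//B3LYP-D3(BJ)/def2-SVP in the gas phase. Whether the two ring bonds at C6 break as one event is the next matter. Along the path the bonds change in one stage. Each ring bond at C6 has its own midpoint on that stretch: N3-C6 is half changed at 33% of the stretch of the path in which the bonds change, and C6-C10 is half changed at 43% of that stretch. Beyond the saddle point, the atoms to look at are again N3, C6 and C10. 98% into the stretch of the path in which the bonds change, the electronic energy at B3LYP-D3(BJ)/def2-SVP in the gas phase stands at 35.8 kcal/mol above the minimum at the reactant end of the path; N3-C6 is 2.50 Å long (bond order 0.09), C6-C10 is 2.71 Å long (0.04). The point at 98% of that stretch is not the path's end: its energy stands 6.7 kcal/mol above the minimum at the product end of the path. The step carries a 29.1 kcal/mol reaction energy in electronic energy between the minima at the two ends of the path at B3LYP-D3(BJ)/def2-SVP in the gas phase. For steps of this kind the more reliable ωB97M-V/def2-TZVP puts the reaction energy about 9 kcal/mol lower than B3LYP-D3(BJ)/def2-SVP does, which would make it about +20 kcal/mol for this step.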